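`Clc1ccccc1[C@H:8]1[CH:9]=[CH:2][CH:5]=[CH:3]1`

A: Start with the bonds. H8-C8 breaks and H8-C3 forms. The hydrogen passes from the ring carbon that bears the chlorophenyl group to the neighbouring ring carbon.

B: Show me both sides as drawn.

A: The reactant is `Clc1ccccc1[C@H:8]1[CH:9]=[CH:2][CH:5]=[CH:3]1` and the product is `Clc1ccccc1[C:8]1=[CH:9][CH:2]=[CH:5][CH2:3]1`. The whole step is `Clc1ccccc1[C@H:8]1[CH:9]=[CH:2][CH:5]=[CH:3]1>>Clc1ccccc1[C:8]1=[CH:9][CH:2]=[CH:5][CH2:3]1`.

B: C8 and C3 are bonded to each other in the five-membered ring, and that link stays. What happens to the two double bonds?

A: They move round the ring. C9-C2 drops to a single bond, and C5-C3 drops to a single bond. C8-C9 rises to a double bond, and C2-C5 rises to a double bond. In the product C8 is a ring alkene carbon still carrying the aryl group, and C3 has become the methylene position.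

B: Then one hydrogen travels and four ring bonds change their order in the same step. How high is the saddle point, and on which structures do the energies stand?

A: The convention comes before any number: unless something else is named, an energy here is an electronic energy at B3LYP-D3(BJ)/def2-SVP in the gas phase, and a barrier is counted from the reactant at its lowest located minimum. The saddle point and the minima on both sides were optimised there, and every other level is a single point on those structures.

B: Then the geometry's own level to begin with.

A: For the hydrogen shift the calculation finds a barrier in electronic energy above the reactant at its lowest located minimum at B3LYP-D3(BJ)/def2-SVP in the gas phase that comes to 23.2 kcal/mol. Across the step it has a reaction energy of -4.7 kcal/mol in electronic energy between the separate, relaxed molecules of the two sides at B3LYP-D3(BJ)/def2-SVP in the gas phase.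

B: Keep the basis set and take the next name on the list. What comes out?

A: The single points yield a barrier in electronic energy above the reactant at its lowest located minimum at PBE0-D3(BJ)/def2-SVP//B3LYP-D3(BJ)/def2-SVP in the gas phase that comes to 20.5 kcal/mol. As for the shift, set against B3LYP-D3(BJ)/def2-SVP, PBE0-D3(BJ)/def2-SVP//B3LYP-D3(BJ)/def2-SVP lowers the barrier, counted from the reactant at its lowest located minimum, by 2.7 kcal/mol, both in electronic energy in the gas phase. The two sides are separated by a reaction energy of -4.7 kcal/mol in electronic energy between the separate, relaxed molecules of the two sides at PBE0-D3(BJ)/def2-SVP//B3LYP-D3(BJ)/def2-SVP in the gas phase.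

B: And the third one, again in that basis set?

A: There the step has a barrier in electronic energy above the reactant at its lowest located minimum at ωB97X-D/def2-SVP//B3LYP-D3(BJ)/def2-SVP in the gas phase that comes to 23.1 kcal/mol. Set against B3LYP-D3(BJ)/def2-SVP, ωB97X-D/def2-SVP//B3LYP-D3(BJ)/def2-SVP moves the barrier, counted from the reactant at its lowest located minimum, by 0.1 kcal/mol, which counts as about the same, both in electronic energy in the gas phase. The computed balance of the step is a reaction energy of -3.3 kcal/mol in electronic energy between the separate, relaxed molecules of the two sides at ωB97X-D/def2-SVP//B3LYP-D3(BJ)/def2-SVP in the gas phase.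

B: Now go through its other basis sets, one after another.

A: With the next basis set one obtains a barrier in electronic energy above the reactant at its lowest located minimum at ωB97X-D/def2-TZVP//B3LYP-D3(BJ)/def2-SVP in the gas phase that comes to 24.2 kcal/mol, beside a reaction energy of -3.0 kcal/mol in electronic energy between the separate, relaxed molecules of the two sides at ωB97X-D/def2-TZVP//B3LYP-D3(BJ)/def2-SVP in the gas phase.

B: What does the remaining one give for the barrier and for the reaction energy?

A: The remaining single points come with a barrier in electronic energy above the reactant at its lowest located minimum at ωB97X-D/6-311+G(d,p)//B3LYP-D3(BJ)/def2-SVP in the gas phase that comes to 25.0 kcal/mol and a reaction energy of -2.5 kcal/mol in electronic energy between the separate, relaxed molecules of the two sides at ωB97X-D/6-311+G(d,p)//B3LYP-D3(BJ)/def2-SVP in the gas phase.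

B: How does that barrier stand against the geometry's own level?

A: Set against B3LYP-D3(BJ)/def2-SVP, ωB97X-D/6-311+G(d,p)//B3LYP-D3(BJ)/def2-SVP raises the barrier, counted from the reactant at its lowest located minimum, by 1.8 kcal/mol, both in electronic energy in the gas phase.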